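In `CC(=O)[N-:1][N+:3](C)=[CH2:7].COC(=O)O[CH:8]=[CH2:4]>>COC(=O)O[C@H:8]1[CH2:7][N:3](C)[N:1](C(C)=O)[CH2:4]1` an acetyl group sits on N1, a methyl group sits on N3, and a methoxycarbonyloxy group sits on C8. The step drawn here, read from left to right, is a 1,3-dipolar cycloaddition of an azomethine imine to an alkene. The dipole `[CH2:7]=[N+:3](C)[N-:1]C(C)=O` is a chain of three atoms: N1 carries the negative charge as drawn, N3 carries the positive charge, and N3 is double-bonded to C7, a methylene end. The alkene `[CH2:4]=[CH:8]OC(=O)OC` is methyl vinyl carbonate: C8 is its oxygen-bearing carbon, with one hydrogen, and C4 is its methylene end. Two bonds form: C7-C8 joins the methylene end of the dipole to the oxygen-bearing alkene carbon, and N1-C4 joins the acetyl-bearing nitrogen to the methylene end of the alkene. C7-N3 drops to a single bond, and C8-C4 drops to a single bond. The product `COC(=O)O[C@H:8]1[CH2:7][N:3](C)[N:1](C(C)=O)[CH2:4]1` has a new five-membered ring of C8, C7, N3, N1 and C4, and it carries no formal charges; C8 is now a stereocentre bearing the methoxycarbonyloxy group. Both barriers count from the separated molecules, at B3LYP-D3(BJ)/def2-SVP in the gas phase, with geometries and harmonic frequencies of that level; in this class two molecules meet at the saddle point. The energy that vibrations keep at absolute zero, the zero-point energy, differs between starting point and saddle point: that difference is added to the electronic barrier. This step's barrier goes from 5.9 kcal/mol in electronic energy to 7.3 kcal/mol with zero-point energy: by +1.4 kcal/mol. 101 steps counted for the class: a median correction of +1.5 kcal/mol, four in five between +1.2 kcal/mol and +1.7 kcal/mol; this step's correction lies inside that range. With only the electronic barrier of a further step in hand: add 1.5 kcal/mol, keep 0.3 kcal/mol as margin; at least four of five counted steps lay inside. Checked on this step itself: 7.4 kcal/mol from the rule, 7.3 kcal/mol from the calculation, a distance of 0.1 kcal/mol, inside the margin.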